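Begin with what the drawing itself can vouch for: `[c:2]1c(OC[CH:9]=[CH2:8])c(C(=O)Nc2cc(c(OC)cc2)Cl)ccc1-c1cnc(nc1)N1CCN(C)CCC1>>COc1c(Cl)cc(NC(c2c3OC[C@@H:9]([c:2]3c(cc2)-c2cnc(nc2)N2CCCN(CC2)C)[CH2:8])=O)cc1`. C2 is a ring carbon drawn as a radical, with no hydrogen on it. One neighbour of C2 carries the pyrimidine ring. The other neighbour carries an ether oxygen, and the amide group stands on the ring carbon beyond that one. The ether oxygen is joined to a methylene carbon, and this carbon is joined to C9. C9 carries one hydrogen and is double-bonded to C8, which carries two.

The drawing shows a five-membered ring closure by an aryl radical on an allyl group.

What has to change? C9-C2 forms, and the drawing shows no bond breaking. C8-C9 becomes single. In the product, C8 is the carbon drawn as the radical.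

None of this gives a distance or an energy, and a sceptic needs both. How close do C2 and C9 stand at the transition state? The calculation places C9-C2 at 2.34 Å in the transition state, against C9-C2 at 1.52 Å at the product end. And what does the carbon-carbon double bond look like across these structures? The optimised geometries have a C8-C9 separation of 1.32 Å at the reactant end, C8-C9 at 1.34 Å at the transition state and C8-C9 at 1.48 Å at the product end.

What remains open is the cost of the step, and where it finishes. For the energies, numbers mean gas-phase free energy (1 atm, 298 K, Grimme's treatment of low modes), measured from the minimum on the reactant side. Both energies and geometries were computed with OrbMol v2, a neural network potential. The ring closure has a barrier of 2.5 kcal/mol. Its balance is a -34.4 kcal/mol reaction energy between the minima at either end. The barrier rests on one starting conformer. The potential imitates ωB97M-V in def2-TZVPD.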